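A first look at `CCOC(=O)[N-:9]/[N+:3](C)=[N:4]/C.Cl[C:8]#[CH:1]>>CCOC(=O)[N:9]1[N:3](C)[N:4](C)[C:8](Cl)=[CH:1]1` would settle on N9 as the formally negative end of the chain of three nitrogens, with its lone pair expected to spread into the carbonyl of the carbamate. The step drawn here, read from left to right, is a 1,3-dipolar cycloaddition of an azimine to an alkyne. Partner A is `CCOC(=O)[N-:9]/[N+:3](C)=[N:4]/C`, which bears N3, N4 and N9, and partner B is `[CH:1]#[C:8]Cl`, which bears C1 and C8. N9 bears the ethyl carbamate group, N3 and N4 each bear a methyl group, C8 bears the chlorine and C1 bears a hydrogen. The drawn product shows N4-C8 and N9-C1 as new bonds in a ring of five atoms.

The forecaster reasoned that delocalisation would blunt the nucleophilicity of N9 despite its formal charge. The forecaster argued that N4 would keep a more localised and higher-lying lone pair and be the more nucleophilic end. Chlorine was thought to polarise the triple bond and make C8 the better electrophilic site. C1 would then be left to accept the less nucleophilic N9. The forecaster concluded that N4-C8 would be the shorter new bond at the transition state and that N9-C1 would stay clearly longer. The forecaster judged that an activated dipole and a small polarised alkyne would pair readily. It reasoned that the entropy penalty of bringing two molecules together should then come on top in free energy. Both new bonds were expected to be still long at the transition state, and the forecaster concluded that this transition state would be early.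

The saddle point has an N4-C8 distance of 2.17 Å at the transition state, and the forecast of 2.10 Å for N4-C8 came out 0.07 Å too short, which counts as a hit. Next comes an N9-C1 distance of 2.19 Å. The forecast of 2.35 Å for N9-C1 came out 0.16 Å too long. For comparison, the optimised structures give an N4-C8 distance of 1.40 Å at the product end of the path and an N9-C1 distance of 1.43 Å. The path has a single stage, and along the path N9-C1 and N4-C8 change together. Bond orders are Wiberg bond orders in the IAO basis and charges are IAO charges, at B3LYP-D3(BJ)/def2-SVP. The saddle point carries an N4-C8 bond order of 0.31 at the transition state beside an N9-C1 bond order of 0.29. Inside the partners, the same structure has an N4-N3 bond order of 1.37, an N9-N3 bond order of 1.25 and a C8-C1 bond order of 2.47. At the transition state, N9-C1 and N4-C8 are about equally far along, and on average the two forming bonds stand at 28% of their change in bond order at the transition state. The blind forecast that the transition state would be early holds: this is an early transition state.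

For the energies, the level is ωB97M-V/def2-TZVP//B3LYP-D3(BJ)/def2-SVP in the gas phase and the energies are given in free energy (low modes after Grimme, 1 M), unless something else is named; a barrier is counted from the separated molecules. The geometry of the saddle point has its price in both partners: the electronic distortion energy of partner B at B3LYP-D3(BJ)/def2-SVP in the gas phase, 11.3 kcal/mol, is larger than that of partner A, 8.6 kcal/mol. Against this stands an electronic interaction energy of -15.2 kcal/mol between the two distorted partners at the transition state at B3LYP-D3(BJ)/def2-SVP in the gas phase. The step as a whole comes with a reaction energy of -54.0 kcal/mol in free energy (low modes after Grimme, 1 M) between the separate, relaxed molecules of the two sides at ωB97M-V/def2-TZVP//B3LYP-D3(BJ)/def2-SVP in the gas phase. The climb to the saddle point appears in the calculation as a barrier in electronic energy above the separated molecules at B3LYP-D3(BJ)/def2-SVP in the gas phase that comes to 4.8 kcal/mol. The quantity that the step is judged by is a barrier in free energy (low modes after Grimme, 1 M) above the separated molecules at ωB97M-V/def2-TZVP//B3LYP-D3(BJ)/def2-SVP in the gas phase that comes to 21.3 kcal/mol; the blind forecast of 24.0 kcal/mol for the barrier in free energy (low modes after Grimme, 1 M) above the separated molecules at ωB97M-V/def2-TZVP//B3LYP-D3(BJ)/def2-SVP in the gas phase came out 2.7 kcal/mol too high.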